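In the alkyne `CC(C)C(C)(C)[C:9]#[CH:8]`, the terminal carbon C8 bears one hydrogen, and the inner alkyne carbon C9 is joined to a carbon that holds two methyl groups and an isopropyl group. In the sulfenic acid `C[S:2][OH:3]`, S2 bears a methyl group and is joined to O3, and O3 carries H3. The product side of the step is the vinyl sulfoxide `CC(C)C(C)(C)[C:9](=[CH2:8])[S@@:2](C)=[O:3]`. As drawn, from left to right, this step is a syn addition of a sulfenic acid to an alkyne over five centres, giving the vinyl sulfoxide.

On the product side, C8-H3 and C9-S2 are new bonds, and O3-H3 breaks. H3 passes from O3 to C8, which becomes a methylene end with two hydrogens. S2 is attached at C9, the alkene carbon that also holds the branched alkyl group, and C9 carries no hydrogen. C8-C9 is drawn triple in the alkyne and double in the vinyl sulfoxide. At sulfur, the link to oxygen is drawn single in the acid and double in the product. S2 in the product bears the methyl group, O3 and C9, and the drawing assigns this sulfur one defined configuration.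

Electronic energies in the gas phase are used throughout; reaction energies are differences between the separate, relaxed molecules of the two sides; both levels are run on one set of geometries, from B3LYP-D3(BJ)/def2-SVP. This step's reaction energy is -24.9 kcal/mol at M06-2X/def2-TZVP and -27.6 kcal/mol at ωB97M-V/def2-TZVP, a shift of -2.7 kcal/mol. Within the class, over 289 counted steps, shifts run from -3.4 kcal/mol to -2.6 kcal/mol in eight cases of ten, with a median of -2.9 kcal/mol; this step is among those counted and lies inside that span. On a further step of the class, take 2.9 kcal/mol off the value at M06-2X/def2-TZVP, and the result estimates that step's reaction energy at ωB97M-V/def2-TZVP, give or take 0.5 kcal/mol, as far as that span reaches from the median; that margin is on the change of level alone. On this step: -24.9 kcal/mol less 2.9 kcal/mol gives -27.8 kcal/mol; the calculation at ωB97M-V/def2-TZVP has -27.6 kcal/mol; the difference, 0.2 kcal/mol, is inside the margin.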